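The starting structure, `[CH2:9]=[CH:8][CH-:4][N+:5](=[CH2:6])Cc1ccccc1`, has a benzyl group on N5, the nitrogen with the formal positive charge. Two further carbons stand on N5. One is the methylene end C6, joined to N5 by a double bond. The other is C4, which has the formal negative charge and carries a vinyl group made of C8 and C9. The five atoms C6, N5, C4, C8 and C9 form a chain, with C6 and C9 at its two ends. Each of these two end carbons holds two hydrogens and no other group.

What has to change on the way to the ring? The step as drawn is `c1ccc(C[N+:5]([CH-:4][CH:8]=[CH2:9])=[CH2:6])cc1>>c1ccc(C[N:5]2[CH:4]=[CH:8][CH2:9][CH2:6]2)cc1`. The product `[CH:8]1=[CH:4][N:5](Cc2ccccc2)[CH2:6][CH2:9]1` holds a five-membered ring with the nitrogen in it, and the benzyl group is drawn alike on both sides. C6-C9 forms and closes the ring. N5-C6 drops to a single bond, C8-C9 drops to a single bond, and C4-C8 rises to a double bond.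

The step drawn here, read from left to right, is a 1,5-electrocyclisation of a C-vinyl azomethine ylide.

How close have the two chain ends come at the saddle point? The optimised structure has a C6-C9 distance of 2.45 Å at the transition state, set against a C6-C9 distance of 1.54 Å at the product end of the path.

How far has each bond travelled there? In what follows, by bond order is meant the Wiberg bond order in the IAO basis, by charge the IAO charge, at B3LYP-D3(BJ)/def2-SVP. The new bond stands at a bond order of 0.45 for C6-C9 at the transition state, and C6-C9 has made 33% of its change in bond order. The bonds along the chain show a bond order of 1.50 for C4-C8, a bond order of 1.27 for N5-C6 and a bond order of 1.45 for C8-C9.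

What charge do the two carbons that meet carry on the way? For C6, the calculation has -0.33 e on C6 at the reactant end of the path and -0.27 e on C6 at the transition state. For C9, it has -0.36 e on C9 at the reactant end of the path and -0.33 e on C9 at the transition state.

Where between reactant and product does this saddle point lie, and do the bonds change in one sweep or in separate phases? The transition state is early. Along the path the bonds change in one stage.

How high is the climb, and where does the step end? Here, energies are given in electronic energy with zero-point energy at ωB97M-V/def2-TZVP//B3LYP-D3(BJ)/def2-SVP in the gas phase, unless something else is named, and a barrier is counted from the reactant at its lowest located minimum. The climb to the saddle point comes out as a barrier of 10.0 kcal/mol in electronic energy with zero-point energy above the reactant at its lowest located minimum at ωB97M-V/def2-TZVP//B3LYP-D3(BJ)/def2-SVP in the gas phase. From open chain to closed ring, the step ends with a -42.6 kcal/mol reaction energy in electronic energy with zero-point energy between the separate, relaxed molecules of the two sides at ωB97M-V/def2-TZVP//B3LYP-D3(BJ)/def2-SVP in the gas phase.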